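Two reactions: `O=[C:8]=[CH:3]Br.c1csc([CH:9]=[O:2])c1>>O=[C:8]1[C@H:3](Br)[C@@H:9](c2cccs2)[O:2]1` and `O=[C:8]=[CH:3]Br.Fc1ccc([CH:9]=[O:2])cc1>>O=[C:8]1[C@H:3](Br)[C@@H:9](c2ccc(F)cc2)[O:2]1`.

The two reactions shown share their class: either one, taken from left to right as drawn, is a [2+2] cycloaddition of a ketene with a carbonyl compound to a beta-lactone.

The 2-thienyl member and the 4-fluorophenyl member have the same ketene on the left-hand side, with bromine on C3 and the ketene oxygen on C8. Beside it stands an aldehyde, whose carbonyl carbon is C9 and whose carbonyl oxygen is O2. The right-hand side of each reaction is one molecule, with a four-membered ring made up of C8, C3, C9 and O2. This ring has two bonds that the left-hand side lacks: C3-C9 and C8-O2. Two double bonds of the left-hand side are gone: C3-C8 drops to a single bond, and C9-O2 drops to a single bond.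

One group is changed from one member to the other, and it sits on C9 on both sides of each reaction. C9 is the aldehyde carbon on the left-hand side and a ring atom on the right-hand side, and its bonds change, which places the group directly on a reacting atom. In the 2-thienyl member, the group is a five-membered ring containing sulfur, joined to C9 through the ring carbon next to the sulfur. In the 4-fluorophenyl member, it is a benzene ring, and its fluorine stands further off, on the ring carbon opposite the one joined to C9.

A difference of 1.0 kcal/mol or less is too close to call; above that, the lower reaction energy is the more negative or less positive one; both reaction energies are defined alike: the difference between the separate, relaxed molecules of the two sides, with the left-hand side subtracted; at neither level is a structure relaxed again: reactants and products stand as optimised at B3LYP-D3(BJ)/def2-SVP; the four reaction energies are electronic energies, computed for the gas phase.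

For the reaction energy at B3LYP-D3(BJ)/def2-SVP the calculation returns -30.0 kcal/mol for the 2-thienyl member and -30.9 kcal/mol for the 4-fluorophenyl member, 0.9 kcal/mol from each other: no lower member is named.

At B3LYP-D3(BJ)/def2-TZVP the reaction energy of the 2-thienyl member is -24.8 kcal/mol and that of the 4-fluorophenyl member -25.9 kcal/mol; the difference comes to 1.1 kcal/mol, and the lower value belongs to the 4-fluorophenyl member.

Run the 4-fluorophenyl member's reaction forwards and the 2-thienyl member's backwards, on paper: the energy of that exchange is the 4-fluorophenyl member's reaction energy less the 2-thienyl member's.

As the level changes, the 2-thienyl member's reaction energy shifts by +5.2 kcal/mol, the 4-fluorophenyl member's by +5.0 kcal/mol; with its sign, the difference is -0.9 kcal/mol before and -1.1 kcal/mol after the change, 0.2 kcal/mol apart.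

For this class the count runs over 461 pairs, which draw on 357 reactions: a reaction energy shifts by 6.2 kcal/mol in the median, a difference by 0.4 kcal/mol (sizes only); eight in ten differences change by 1.1 kcal/mol at most; a lower member is named at B3LYP-D3(BJ)/def2-SVP in 393 pairs; at B3LYP-D3(BJ)/def2-TZVP that member stays lower in 382, gives way in none, and the call is too close in 11; this pair is one of the pairs counted for the class.

For one more pair from the class, no correction is applied: the difference at B3LYP-D3(BJ)/def2-SVP is taken over at B3LYP-D3(BJ)/def2-TZVP, and eight times out of ten that misses by 1.1 kcal/mol or less; the ranking is kept in 382 of 393 ranked pairs; one reaction energy alone shifts by 6.2 kcal/mol in the median, at least double the 0.4 kcal/mol of a difference; the accuracy of either level is not what these counts test.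

This pair's own difference changes by 0.2 kcal/mol between the two settings, within the rule's 1.1 kcal/mol; and a ranking is possible at B3LYP-D3(BJ)/def2-TZVP (the 4-fluorophenyl member lower) but not at B3LYP-D3(BJ)/def2-SVP.

How often such an estimate holds was counted on some computed cases of the class; for further cases it may hold less often.

B3LYP-D3(BJ)/def2-TZVP puts the reaction energies too high: on the same geometries ωB97M-V/def2-TZVP gives -31.9 kcal/mol for the 2-thienyl member and -32.7 kcal/mol for the 4-fluorophenyl member.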